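`C/[N:9]=[N+:2](\C)[N-:7]C(=O)C(F)(F)F.CO[C:3](C)=[CH2:4]`

The bonds to make are N9-C3 and N7-C4, read off the reaction as drawn: `C/[N:9]=[N+:2](\C)[N-:7]C(=O)C(F)(F)F.CO[C:3](C)=[CH2:4]>>CO[C@@:3]1(C)[N:9](C)[N:2](C)[N:7](C(=O)C(F)(F)F)[CH2:4]1`. The step drawn here, read from left to right, is a 1,3-dipolar cycloaddition of an azimine to an alkene.

Two molecules stand on the left. The azimine, `C/[N:9]=[N+:2](\C)[N-:7]C(=O)C(F)(F)F`, is a chain of three nitrogens. N9 at one end carries a methyl group and has a double bond to the middle nitrogen N2, which carries a methyl group of its own and a formal positive charge. N7 at the other end holds the formal negative charge and carries a trifluoroacetyl group, attached through its carbonyl carbon. The alkene, `[CH2:4]=[C:3](C)OC`, has a double bond between C3 and C4. C3 carries a methoxy group and a methyl group, and C4 is a methylene end with two hydrogens.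

One molecule stands on the right, `CO[C@:3]1(C)[CH2:4][N:7](C(=O)C(F)(F)F)[N:2](C)[N:9]1C`. It holds a five-membered ring of three nitrogens and two carbons. The new bond N9-C3 joins the methyl-bearing end of the chain to the carbon with the methoxy group. The new bond N7-C4 joins the acylated end of the chain to the methylene carbon. N9-N2 drops to a single bond, and C3-C4 drops to a single bond, with no bond lost outright. All three nitrogens of the product are drawn neutral. C3 now has four different neighbours, the methoxy oxygen, the methyl carbon, N9 and C4, and the product is drawn with one defined configuration at that centre.

The comparison is of electronic energies in the gas phase; each reaction energy is taken between the separate, relaxed molecules of the two sides; both levels are run on one set of geometries, from B3LYP-D3(BJ)/def2-SVP. For this step the calculation gives a reaction energy of -38.6 kcal/mol at B3LYP-D3(BJ)/def2-SVP and of -39.3 kcal/mol at ωB97M-V/def2-TZVP; the shift is -0.7 kcal/mol. In this class, with 232 steps counted, shifts run from -2.9 kcal/mol to -0.2 kcal/mol in eight cases of ten, with a median of -1.5 kcal/mol; among those counted, this step lies inside that span. As to a further step of the class, the estimate of the reaction energy at ωB97M-V/def2-TZVP is the value at B3LYP-D3(BJ)/def2-SVP less 1.5 kcal/mol; the margin is 1.4 kcal/mol (how far the span above reaches from its median); such a margin covers the move from one level to the other and says nothing of the error left at the second. Worked on this step, -38.6 kcal/mol less 1.5 kcal/mol makes -40.1 kcal/mol; at ωB97M-V/def2-TZVP the calculation gives -39.3 kcal/mol; the difference, 0.8 kcal/mol, is inside the margin.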